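Start at the reactant end of the path, with every bond of the bicycle in place. The step as drawn is `COC(=O)[C@:6]12[C@](C)([N+](=O)[O-])C[C@H:3]([CH:9]=[N:2]1)[N:8]=[N:5]2>>COC(=O)[C:6]1=[N:2][CH:9]=[CH:3]C[C@@]1(C)[N+](=O)[O-].[N:8]#[N:5]`. The step drawn here, read from left to right, is a retro-Diels-Alder loss of dinitrogen from the bicyclic adduct of an azine and an alkene.

Take the left side apart atom by atom. The reactant is a bicycle with three bridges of two atoms each, and any two bridges make up a six-membered ring. C6 and C3 are the bridgeheads. C6 carries the ester group and is joined to N2, to N5 and to a quaternary carbon that holds a methyl group and a nitro group. C3 carries one hydrogen and is joined to C9, to N8 and to a methylene carbon, which links back to that quaternary carbon. One bridge is N2 double-bonded to C9. Another is N5 double-bonded to N8. The third is the saturated pair of carbons.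

The right side shows a single six-membered ring and dinitrogen. Two bonds break, C6-N5 and N8-C3, and N5 and N8 leave as a pair, with N5-N8 rising to a triple bond. In the ring, C6-N2 rises to a double bond, C3-C9 rises to a double bond and C9-N2 drops to a single bond. C6 is joined to N2 and C3 to C9, so both ends of that bridge are involved. The quaternary carbon keeps its methyl and nitro groups.

Now to the energies. What follows is electronic energy at B3LYP-D3(BJ)/def2-SVP in the gas phase wherever nothing else is named, with each barrier counted from the minimum at the reactant end of the path. The bond orders are of Wiberg's kind, in the IAO basis.

Look at the two bonds that have to go, C6-N5 and N8-C3: at 1% of the stretch of the path in which the bonds change the electronic energy at B3LYP-D3(BJ)/def2-SVP in the gas phase is 1.4 kcal/mol above the minimum at the reactant end of the path, with C6-N5 at 1.61 Å (bond order 0.84), N8-C3 at 1.54 Å (0.89).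

Where does the transition state lie? The transition state lies at 25% of the stretch of the path in which the bonds change. Back to C6-N5 and N8-C3 there: at 25% of the stretch of the path in which the bonds change the electronic energy at B3LYP-D3(BJ)/def2-SVP in the gas phase is 5.5 kcal/mol above the minimum at the reactant end of the path, with C6-N5 at 1.86 Å (bond order 0.55), N8-C3 at 1.76 Å (0.62).

How high is the climb to that point? The calculation has a barrier in electronic energy above the minimum at the reactant end of the path at B3LYP-D3(BJ)/def2-SVP in the gas phase that comes to 5.5 kcal/mol. Beside it stands a barrier in electronic energy above the minimum at the reactant end of the path at ωB97M-V/def2-TZVP//B3LYP-D3(BJ)/def2-SVP in the gas phase that comes to 9.0 kcal/mol.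

How far have the bond changes come at the transition state? Judged by how far the bond changes have come at the transition state, 36% on average (under 40% early, over 60% late), the transition state is early; the per cent of the stretch says where it lies on the way, which is another measure. The ester group there is s-trans: the carbonyl group on C6 has its oxygen on the side of its bond to C6 away from the forming double bond C6-N2. The path runs in one stage.

Look once more at C6-N5 and N8-C3: at 97% of the stretch of the path in which the bonds change the electronic energy at B3LYP-D3(BJ)/def2-SVP in the gas phase is 23.9 kcal/mol below the minimum at the reactant end of the path, with C6-N5 at 2.44 Å (bond order 0.05), N8-C3 at 2.55 Å (0.05).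

At 97% of that stretch the path is not yet at its end: the energy there lies 13.5 kcal/mol above the minimum at the product end of the path. The step comes with a -37.4 kcal/mol reaction energy in electronic energy between the minima at the two ends of the path at B3LYP-D3(BJ)/def2-SVP in the gas phase.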